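`C/[CH:7]=[CH:9]/[CH:1]=[CH2:6].C/[CH:2]=[CH:3]/C=O`

Notes to self on a single swap in a cycloaddition. As drawn, the diene is `[CH2:6]=[CH:1]/[CH:9]=[CH:7]/C` in both reactions, with a methyl group on C7 and a bare methylene end at C6. The partner has a methyl group on C2, and C3 carries the group that varies: formyl in `C/[CH:2]=[CH:3]/C=O`, nitro in `C/[CH:2]=[CH:3]/[N+](=O)[O-]`. Everything else is shared between the two. The change therefore sits directly on an atom that gains a bond, with C3 joined to C6 in the product. C6-C3 forms and C7-C2 forms. C1-C9 rises to a double bond, while C6-C1, C9-C7 and C3-C2 each drop to a single bond. The calculated path is exo in both members, with the reacting atoms in a ring of six atoms, and the formyl member is s-cis.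

From the structures alone, the forecaster reasoned that the shared diene and the methyl group on C2 would not separate the two members. It reasoned that the comparison would rest on how well each group on C3 would lower the empty orbital of the partner. The forecaster judged the nitro group to be the stronger acceptor by a clear margin. It expected the formyl group to activate in the same direction but more weakly. The forecaster thought the s-cis arrangement would add a small penalty for the formyl member. The forecaster concluded that the nitro member would have the lower barrier, and it guessed a size for the gap between them.

Barriers are counted from the separated molecules; unless something else is named they are given in electronic energy, in the gas phase, at ωB97M-V/def2-TZVP//B3LYP-D3(BJ)/def2-SVP. The blind forecast that the nitro member would have the lower barrier holds: the barrier in electronic energy above the separated molecules at ωB97M-V/def2-TZVP//B3LYP-D3(BJ)/def2-SVP in the gas phase for the nitro member, 17.3 kcal/mol, is lower than that for the formyl member, 19.6 kcal/mol. On the size of the gap, the blind forecast of 3.0 kcal/mol for the gap by which the nitro member would lie below the other, both barriers taken in electronic energy above the separated molecules at ωB97M-V/def2-TZVP//B3LYP-D3(BJ)/def2-SVP in the gas phase, came out 0.7 kcal/mol too large, which counts as a hit. Set side by side in the calculation, the barrier in electronic energy above the separated molecules at ωB97M-V/def2-TZVP//B3LYP-D3(BJ)/def2-SVP in the gas phase of the formyl member lies 2.3 kcal/mol above that of the nitro member.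

Now each transition state. The group stands on C3. The bond to ask about next is C6-C3, the one that closes onto that atom, and then C7-C2 at the other end of the partner. Beyond those come the charges on the reacting atoms. By bond order is meant the Wiberg bond order in the IAO basis, by charge the IAO charge, at B3LYP-D3(BJ)/def2-SVP. Bond by bond and atom by atom, the two members are about the same in the share of its change in bond order that C6-C3 has made, the share of its change in bond order that C7-C2 has made, the charge on C6, the charge on C7 and the charge on C2, all at the transition state. Now the atom that bears the group: the charge on C3 at the transition state of the nitro member, -0.12 e, is more positive than that at the transition state of the formyl member, -0.20 e. Along the path, the transition state is early in both members.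

Where the step ends, the reaction energy in electronic energy between the separate, relaxed molecules of the two sides at ωB97M-V/def2-TZVP//B3LYP-D3(BJ)/def2-SVP in the gas phase for the nitro member, -46.4 kcal/mol, is lower than that for the formyl member, -39.8 kcal/mol. One last check on how the effect depends on the method: the barrier in electronic energy above the separated molecules at B3LYP-D3(BJ)/def2-SVP in the gas phase for the nitro member, 10.8 kcal/mol, is lower than that for the formyl member, 13.2 kcal/mol.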